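What sits on the reacting atoms? The drawing answers that: `C[C:3]1=[N+:7]([O-:6])CCC1.C/[CH:8]=[CH:4]\[N+](=O)[O-]>>C[C@:3]12CCC[N:7]1[O:6][C@@H:8](C)[C@H:4]2[N+](=O)[O-]`. C3 carries a methyl group and is doubly bonded to N7 inside a five-membered ring, and N7 carries O6 with its negative formal charge. In the other molecule, C4 carries the nitro group and C8 carries a methyl group, with a double bond between these two carbons. The step drawn here, read from left to right, is a 1,3-dipolar cycloaddition of a nitrone to an alkene. Partner A is `C[C:3]1=[N+:7]([O-:6])CCC1`, which bears C3, O6 and N7, and partner B is `C/[CH:8]=[CH:4]\[N+](=O)[O-]`, which bears C4 and C8.

What has to change? Two bonds form, C3-C4 and O6-C8, and a new five-membered ring closes. C3-N7 drops to a single bond, and so does C4-C8.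

What could be said before any calculation? The forecaster reasoned that the nitro group would polarise the alkene and make C8 the electrophilic site. It reasoned that O6 would be the most nucleophilic point of the dipole. The forecaster expected O6-C8 to be further along than C3-C4 at the transition state, and it argued that the groups on C3 and C4 would keep C3-C4 long. The forecaster reasoned that the methyl groups on C3 and C8 would raise the barrier.

The transition state in question is endo, with a ring of five reacting atoms. How long are the two new bonds there? The optimised structure has 2.36 Å for C3-C4 and 1.72 Å for O6-C8 at the transition state. The forecast of 2.45 Å for C3-C4 came out 0.09 Å too long, which counts as a hit. The forecast of 1.95 Å for O6-C8 came out 0.23 Å too long. What is the yardstick? It is C3-C4 at 1.55 Å at the product end of the path and O6-C8 at 1.40 Å.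

A second measure is wanted. Charges are IAO charges and bond orders are Wiberg bond orders in the IAO basis, at B3LYP-D3(BJ)/def2-SVP. The bond order of O6-C8 at the transition state, 0.60, is larger than that of C3-C4, 0.26. Set against the whole change, C3-C4 has made 27% of its change in bond order at the transition state, and O6-C8 has made 61% of its change in bond order. Now the comparison of the two bonds. The blind forecast that O6-C8 would be further along than C3-C4 at the transition state holds: at the transition state, C3-C4 is less advanced than O6-C8. Where does that put the saddle point on the path? The two forming bonds have made 44% of their change in bond order on average at the transition state, and the transition state is central. What of the bonds already present? The same structure has a C3-N7 bond order of 1.39 at the transition state, a C4-C8 bond order of 1.24 and an N7-O6 bond order of 1.11. Along the path the bonds change in one stage.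

Which partner gives electrons? Partner A has given up 0.23 e of charge at the transition state, and partner B has taken up 0.23 e of charge at the transition state. Which orbital pair lies closer? The gap from the HOMO of partner A to the LUMO of partner B at B3LYP-D3(BJ)/def2-SVP, 3.0 eV, is smaller than the gap from the HOMO of partner B to the LUMO of partner A at B3LYP-D3(BJ)/def2-SVP, 7.7 eV.

For the energies, energies are given in free energy (harmonic, 1 atm) at ωB97M-V/def2-TZVP//B3LYP-D3(BJ)/def2-SVP in the gas phase and a barrier is counted from the complex of the two partners, unless something else is named. What does bending each partner into shape cost? The electronic distortion energy of partner B at B3LYP-D3(BJ)/def2-SVP in the gas phase, 20.2 kcal/mol, is larger than that of partner A, 16.0 kcal/mol. Against that cost stands an electronic interaction energy of -37.6 kcal/mol between the two distorted partners at the transition state at B3LYP-D3(BJ)/def2-SVP in the gas phase.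

How high is the climb? The calculation arrives at a barrier of 15.7 kcal/mol above the complex of the two partners, in free energy (harmonic, 1 atm) at ωB97M-V/def2-TZVP//B3LYP-D3(BJ)/def2-SVP in the gas phase. The blind forecast of 21.0 kcal/mol for the barrier in free energy (harmonic, 1 atm) above the complex of the two partners at ωB97M-V/def2-TZVP//B3LYP-D3(BJ)/def2-SVP in the gas phase came out 5.3 kcal/mol too high. And where does the step end? It closes with a reaction energy that comes to -14.3 kcal/mol between the minima at the two ends of the path, in free energy (harmonic, 1 atm) at ωB97M-V/def2-TZVP//B3LYP-D3(BJ)/def2-SVP in the gas phase.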